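In the drawn reaction `C[N+:1](=[CH2:4])[N-:2]C(=O)C(F)(F)F.CCC[CH:3]=[CH2:7]>>CCC[C@@H:3]1[CH2:4][N:1](C)[N:2](C(=O)C(F)(F)F)[CH2:7]1`, a methyl group sits on N1, a trifluoroacetyl group on N2 and a propyl group on C3, and C4 and C7 are methylene carbons with two hydrogens each. The step drawn here, read from left to right, is a 1,3-dipolar cycloaddition of an azomethine imine to an alkene. The azomethine imine is `[CH2:4]=[N+:1](C)[N-:2]C(=O)C(F)(F)F`: its three reacting atoms are C4, N1 and N2, with a double bond between C4 and N1 and a single bond between N1 and N2. N1 bears the formal positive charge and N2 the formal negative charge. The carbonyl carbon of the trifluoroacetyl group is bonded directly to N2, and the trifluoromethyl group is bonded to that carbonyl carbon. The alkene is `[CH2:7]=[CH:3]CCC`, an open chain of five carbons whose double bond joins C3 to the end carbon C7. Two bonds form: C4-C3 forms between the methylene end of the azomethine imine and the propyl-bearing carbon of the alkene, and N2-C7 forms between the negatively charged nitrogen and the methylene end of the alkene. The C4-N1 double bond drops to a single bond, and the C3-C7 double bond drops to a single bond. The product is `CCC[C@@H:3]1[CH2:4][N:1](C)[N:2](C(=O)C(F)(F)F)[CH2:7]1`, a saturated five-membered ring of C3, C4, N1, N2 and C7 with its two nitrogens adjacent. It has no formal charges, and N2 is the nitrogen of an amide. C3 is its one stereocentre, drawn with a defined configuration. Barriers are told in electronic energy, at B3LYP-D3(BJ)/def2-SVP; every structure stays as optimised in the gas phase; a solvent model changes the energy alone; barriers are heights above the separated molecules. This step's barrier stands at 5.9 kcal/mol in the gas phase and at 7.4 kcal/mol in a conductor-like polarizable continuum model of toluene; that makes a shift of +1.5 kcal/mol. Looking at all 222 counted steps of this class, eight of ten shifts lie from +0.8 kcal/mol to +2.6 kcal/mol, around a median of +1.6 kcal/mol; this step is one of the counted; it lies within that span. As for a further step of this class, the class's rule gives that step's barrier in the conductor-like model of toluene as the one in the gas phase plus 1.6 kcal/mol; the margin on that is 1.0 kcal/mol (so far does the span reach from its median); the margin is as wide as the shift scatters in the class and says nothing of a model's accuracy; more than half of the median shift is margin here (1.0 kcal/mol of 1.6 kcal/mol): the direction carries to a further step, the size much less so. Worked through for this step, 5.9 kcal/mol plus 1.6 kcal/mol equals 7.5 kcal/mol; the calculation in the conductor-like model of toluene gives 7.4 kcal/mol, so that 0.1 kcal/mol lies between the two, inside the margin; without the 1.6 kcal/mol of the rule the gap is 1.5 kcal/mol.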